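Here is the step you asked about: `COc1ccc(-c2ccc3oc(=O)c([C:3](C)=[O:7])cc3c2)cn1.[IrH+:6]1<-2<-3<-4<-5(<-[NH2:4]CC[N:5]1S(C)(=O)=O)<-[cH]1[cH-]2[cH]3[cH]4[cH]51>>COc1ccc(-c2ccc3oc(=O)c([C@@H:3](C)[OH:7])cc3c2)cn1.[Ir+:6]1<-2<-3<-4<-5(<-[cH]6[cH-]2[cH]3[cH]5[cH]64)[N:5](S(=O)(=O)C)CC[NH:4]1`. The coordinates and energies were computed with OrbMol v2 (a neural network potential). Start at the far end of the organic partner, at the methoxy group, whose carbon on the pyridine ring stands beside the ring nitrogen. That pyridine ring is joined to the benzene half of a coumarin, and the lactone half of the coumarin carries an acetyl group next to its own carbonyl carbon. In that acetyl group C3 holds a methyl group and O7, and this ketone is our target. Walk on to the metal partner, where Ir6 holds H6 and N4 holds H4, with N4 and N5 both attached to Ir6 in a chelate ring. The ligands of Ir6 at the start include cyclopentadienyl and a mesylated ethylenediamine. The charges drawn on the metal and on its ring cancel, and the complex is neutral. At the start and at the end the two molecules make up a single complex. Now you can name the event. The step is the reduction of a carbonyl group by an iridium hydride and the amine bound beside it. By the drawing, C3-H6 and O7-H4 form while Ir6-H6 and N4-H4 break, and the end drawing marks C3 as a stereocentre. The drawing leaves the timing open: does H6 finish its trip before H4 sets off, and how far does the C3-O7 bond get along the way? Follow H6 first. Ir6-H6 is 1.59 Å in the reactant form and 1.95 Å at the saddle, and C3-H6 is 1.20 Å at the saddle point and 1.10 Å in the product form. Then follow H4. N4-H4 is 1.02 Å in the reactant form and 1.14 Å at the transition state, and O7-H4 is 0.98 Å in the product form. The hydride still bridges metal and carbon at the transition state, nearer to carbon, while the proton is on the move. The saddle-point length of O7-H4 is left out, as the method fixes it less well. At the transition state the angle N4-H4-O7 comes to 166°. O7-C3 goes from 1.22 Å in the reactant form to 1.33 Å at the saddle point and to 1.41 Å in the product form. And the chelate ring: do its bonds to Ir6 stay put? Ir6-N4 goes from 2.15 Å in the reactant form to 2.10 Å in the transition structure and to 1.96 Å in the product form, and Ir6-N5 passes from 2.09 Å in the reactant form to 2.04 Å at the transition state and to 2.00 Å in the product form. That leaves the cost of the whole event. OrbMol v2 aims to copy ωB97M-V/def2-TZVPD; a small network trained at that level on like steps corrected the electronic energies. What, then, does the climb take? Barriers count from the first minimum, as gas-phase electronic energy. The hydrogens cross a 21.5 kcal/mol barrier. A single conformer and arrangement of the partners was followed, and a lower one may exist. The second minimum sits 4.9 kcal/mol above the first, and this step has a barrier that comes to 16.6 kcal/mol for the way back. Zero-point energy is missing from the electronic energies, and a hydrogen moves in this step.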